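The forecaster pictured an azide adding across a nitro-bearing alkene and judged the electronic match awkward. Partner A is `N#Cc1ccc([N:1]=[N+:4]=[N-:7])cc1`, which bears N1, N4 and N7, and partner B is `[CH2:9]=[C:2](C)[N+](=O)[O-]`, which bears C2 and C9. N1 carries the aryl ring, which also bears a cyano group, and N7 is the terminal nitrogen of the azide. C2 carries a methyl group and the nitro group, and C9 is the bare methylene end. In the product, N1-C9 and N7-C2 are new bonds, and they close a five-membered ring of N1, N4, N7, C2 and C9.

How high should the climb be? The forecaster reasoned that the cyano group would drain density from the azide. It reasoned that the nitro group would make the alkene strongly electron poor, so both partners should be deactivated toward each other. The forecaster mistook the terminal nitrogen N7 for the more nucleophilic end of the dipole, which in an azide is the substituted nitrogen, N1. In this pairing N7 would have to bond to C2, which the forecaster thought the less electrophilic terminus. On that mistaken view of the azide, such a regiochemistry should run against the polarization of the two partners, and the barrier should stand somewhat above that of a well-matched azide cycloaddition.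

Which of the two forming bonds should be the longer at the transition state? The forecaster reasoned that N7-C2 should be the longer one, since the nitro-bearing carbon C2 would be a poor electrophile. N1-C9 should be the shorter, with the bare methylene C9 at its end, though, on the same mistaken view of the azide, N1 should be the less reactive nitrogen.

What should the saddle point look like? The forecaster pictured both bonds still extended and the azide only partly bent. It concluded that the transition state would be central, neither notably early nor late.

Now to the calculation. Its saddle point on the way to the ring has a single imaginary frequency of 389i cm-1. Energies are given in electronic energy at ωB97M-V/def2-TZVP//B3LYP-D3(BJ)/def2-SVP in the gas phase, unless something else is named, and a barrier is counted from the complex of the two partners. On the geometries optimised at B3LYP-D3(BJ)/def2-SVP, the saddle point's and those of the minima on both sides, the barrier in electronic energy above the complex of the two partners in the gas phase comes to 19.4 kcal/mol at B3LYP-D3(BJ)/def2-SVP, 18.5 kcal/mol at PBE0-D3(BJ)/def2-SVP, 19.7 kcal/mol at PBE0-D3(BJ)/def2-TZVP, 22.6 kcal/mol at ωB97X-D/def2-SVP and 22.9 kcal/mol at ωB97M-V/def2-TZVP. The blind forecast of 21.0 kcal/mol for the barrier in electronic energy above the complex of the two partners at ωB97M-V/def2-TZVP//B3LYP-D3(BJ)/def2-SVP in the gas phase lies 1.9 kcal/mol under the calculated value and counts as a hit. Past the saddle point the path runs on to the ring, with a reaction energy in electronic energy between the minima at the two ends of the path at ωB97M-V/def2-TZVP//B3LYP-D3(BJ)/def2-SVP in the gas phase that comes to -24.6 kcal/mol.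

What does the climb ask of each partner? Reaching the shapes of the saddle point takes energy on both sides: the electronic distortion energy of partner B at B3LYP-D3(BJ)/def2-SVP in the gas phase, 8.1 kcal/mol, is smaller than that of partner A, 20.2 kcal/mol. The distorted pair then meets with an electronic interaction energy of -15.9 kcal/mol between the two distorted partners at the transition state at B3LYP-D3(BJ)/def2-SVP in the gas phase. The frontier orbitals offer one more view of the pair, and the gap from the HOMO of partner A to the LUMO of partner B at B3LYP-D3(BJ)/def2-SVP, 4.4 eV, is smaller than the gap from the HOMO of partner B to the LUMO of partner A at B3LYP-D3(BJ)/def2-SVP, 6.0 eV.

How long are the forming bonds at the saddle point? At the methylene end the optimised structure has N1-C9 measuring 2.07 Å at the transition state. The forecast of 2.20 Å for N1-C9 is 0.13 Å longer than the calculated value and counts as a hit. At the nitro-bearing carbon the same structure has N7-C2 measuring 2.20 Å. The forecast of 2.32 Å for N7-C2 is 0.12 Å longer than the calculated value and counts as a hit. The finished ring has N1-C9 measuring 1.46 Å at the product end of the path and N7-C2 measuring 1.49 Å. Within the imaginary mode, N1-C9 makes up 42% of the stretching of the two forming bonds in the imaginary mode, and N7-C2 makes up 58% of the stretching of the two forming bonds in the imaginary mode.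

One question remains, on the bond orders, and the bond orders are of Wiberg's kind, in the IAO basis and the charges are IAO charges, at B3LYP-D3(BJ)/def2-SVP. The forming bonds show an N1-C9 bond order of 0.37 at the transition state and an N7-C2 bond order of 0.31. The bonds within the partners show an N1-N4 bond order of 1.38, a C9-C2 bond order of 1.48 and an N4-N7 bond order of 2.14. N1-C9 has covered 38% of the way to its product bond order, and N7-C2 has covered 32% of the way to its product bond order. On average the two forming bonds stand at 35% of their change in bond order. The blind forecast that the transition state would be central does not hold: the saddle point is early.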